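The bonds to be made and broken can be read off `FC(F)(F)OC[C:1](COC(F)(F)F)=[O+:9][O-:3].[NH3:8]>>FC(F)(F)OC[C:1](COC(F)(F)F)([O:9][OH:3])[NH2:8]`: C1-N8 and O3-H8 form, and N8-H8 breaks. The step drawn here, read from left to right, is an addition of an N-H bond across a carbonyl oxide. Here partner A is `[O-:3][O+:9]=[C:1](COC(F)(F)F)COC(F)(F)F`, which bears C1, O3 and O9, and partner B is `[NH3:8]`, which bears H8 and N8. C1 bears two identical arms, each a methylene carrying a trifluoromethoxy group. C1 is drawn double-bonded to O9, which has a formal plus charge, and O9 is joined to O3, which has a formal minus charge. In the product, C1-O9 drops to a single bond. N8 has to reach C1, and H8 has to travel from N8 to O3.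

A drawing names the bonds and stops there, so what has to be known? How long are the three bonds at the saddle point? The optimised structure has 2.09 Å for C1-N8 and 1.95 Å for O3-H8 and 1.04 Å for N8-H8 at the transition state. The reactant side has an N8-H8 distance of 1.02 Å at the reactant end of the path. The product has a C1-N8 distance of 1.45 Å at the product end of the path and an O3-H8 distance of 0.98 Å.

Lengths alone give no measure of bonding. The bond orders are of Wiberg's kind, in the IAO basis and the charges are IAO charges, at B3LYP-D3(BJ)/def2-SVP. How far has each bond come? C1-N8 has made 30% of its change in bond order at the transition state, while O3-H8 has made 9% of its change in bond order. For the bond that breaks, N8-H8 has made 10% of its change in bond order. As for the two bonds at the hydrogen, along the path O3-H8 and N8-H8 change together. This is an early transition state, and the path has a single stage.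

Which partner supplies the charge? Partner B has given up 0.22 e of charge at the transition state, and partner A has taken up 0.22 e of charge at the transition state. Which pair of frontier orbitals stands closer? The gap from the HOMO of partner B to the LUMO of partner A at B3LYP-D3(BJ)/def2-SVP, 4.0 eV, is smaller than the gap from the HOMO of partner A to the LUMO of partner B at B3LYP-D3(BJ)/def2-SVP, 8.6 eV.

What does it cost to bend each partner into shape? Energies are given in electronic energy at ωB97M-V/def2-TZVP//B3LYP-D3(BJ)/def2-SVP in the gas phase and a barrier is counted from the separated molecules, unless something else is named. The electronic distortion energy of partner B at B3LYP-D3(BJ)/def2-SVP in the gas phase, 1.4 kcal/mol, is smaller than that of partner A, 13.3 kcal/mol. Against that cost stands an electronic interaction energy of -23.2 kcal/mol between the two distorted partners at the transition state at B3LYP-D3(BJ)/def2-SVP in the gas phase.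

How high is the barrier? For the step as a whole, the calculation has a barrier of -5.7 kcal/mol above the separated molecules, in electronic energy at ωB97M-V/def2-TZVP//B3LYP-D3(BJ)/def2-SVP in the gas phase. Beside it, the computed value is a barrier of 3.5 kcal/mol above the complex of the two partners, in electronic energy at ωB97M-V/def2-TZVP//B3LYP-D3(BJ)/def2-SVP in the gas phase. The minus sign means that the saddle point lies below the separated molecules, which first bind to a complex 9.2 kcal/mol below them.

Where does the step end? It closes with a reaction energy that comes to -50.7 kcal/mol between the separate, relaxed molecules of the two sides, in electronic energy at ωB97M-V/def2-TZVP//B3LYP-D3(BJ)/def2-SVP in the gas phase.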